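You asked what this iron complex does to the ketone, and the answer begins with the groups next to the metal, which you can read off the whole step: `Cc1c([C:5](CSc2nc[nH]n2)=[O:3])[n+]([O-])c2ccccc2[n+]1[O-].[FeH2:4]<-1<-2(<-[P:2](C(C)C)(C(C)C)CC[NH:7]2CC[P:6]1(C(C)C)C(C)C)<-[C-]#[O+]>>Cc1c([C@@H:5](CSc2nc[nH]n2)[O-:3])[n+]([O-])c2ccccc2[n+]1[O-].[FeH+:4]<-1<-2(<-[C-]#[O+])<-[P:6](C(C)C)(CC[NH:7]1CC[P:2]2(C(C)C)C(C)C)C(C)C`. The ligands of Fe4 at the start include carbon monoxide and an amine pincer with two diisopropylphosphino arms. The pincer holds Fe4 through P2, N7 and P6, and N7 carries H7. H4a and H4b also sit directly on Fe4, which makes this a hydride complex. The origin of both energies and geometries is the neural network potential OrbMol v2. The partner is a quinoxaline, a benzene ring fused to a ring whose nitrogens each carry an oxygen. That ring bears a methyl group and, next to it, a ketone. The ketone carbon C5 holds O3 and a side chain that ends, through sulfur, in a triazole ring. At the start the two drawn molecules form a single complex.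

Now to your question itself. The step is the shift of a hydride from a pincer complex of iron to a carbonyl group, as far as the ion pair. Which atoms move? By the drawing, C5-H4b forms while Fe4-H4b breaks. In the end drawing C5 carries the former H4b, O3 has become an oxide with a negative charge, and the iron centre carries a positive one.

The drawing leaves a few matters open. What spin state does the complex have? All three points were calculated as singlets. Does H4b part from Fe4 entirely? It is not drawn, but at the end H4b is still held by Fe4 as well. What becomes of H7 and the charged partners? At the end H7 is still on N7 and holds O3, and the two ions lie together as a pair.

Let us take the shape at the three points. No bond lengths are given for the start and the end, as too few were checked. For the hydrogen in transit, Fe4-H4b is 1.68 Å in the transition state, and at the transition state C5-H4b is 1.63 Å. On the pincer side, O3···H7 measures 1.75 Å at the saddle point, and at the transition state N7-H7 is 1.03 Å. The carbonyl group stays in view as well: O3-C5 is 1.24 Å in the transition state. Around the metal, at the saddle point Fe4-H4a reads 1.54 Å. Fe4-P2 comes to 2.21 Å in the transition structure, and Fe4-P6 comes to 2.22 Å in the transition structure.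

OrbMol v2 approximates ωB97M-V/def2-TZVPD, and a small network trained at that level on like steps corrected the electronic energies. With that in place, we can turn to the energies. The scale is gas-phase electronic energy, from the starting minimum. This step has an activation barrier of 9.6 kcal/mol. The barrier counts from one arrangement and conformer of the partners, and a lower one is not ruled out. The step ends 6.1 kcal/mol above its start, and that leaves 3.5 kcal/mol for the reverse step. One last note for your own reading of these values: the electronic energies include no zero-point energy, and a hydrogen moves in this step.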